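In `COC[C:1]1=[CH:4][CH:9]=[CH:3][C@H:5]1[B:8](C)C>>COC[C:1]1=[CH:5][C@H:3]([B:8](C)C)[CH:9]=[CH:4]1`, a dimethylboryl group and a hydrogen sit on ring carbon C5, and a methoxymethyl group sits on C1, the ring neighbour of C5 on one side. As drawn, from left to right, this step is a [1,5]-sigmatropic shift of a boryl group around a cyclopentadiene ring. The ring on the left has five carbons, in the order C1, C4, C9, C3, C5. C5 is the one saturated ring carbon, and it is drawn as a stereocentre. C1 carries no hydrogen; C4, C9 and C3 carry one hydrogen each. The two ring double bonds as drawn are C4-C1 and C3-C9, linked through the single bond C9-C4. C3 is the ring neighbour of C5 on the other side, with nothing on it but its hydrogen. Boron B8 carries two methyl groups and its bond to C5, three bonds in all, and neither side of the reaction has a formal charge. The methoxymethyl group is drawn the same on both sides. One bond breaks and one forms: B8-C5 breaks, and B8-C3 forms. Four ring bonds change their order in the same step: C5-C1 rises to a double bond, C9-C4 rises to a double bond, C3-C9 drops to a single bond, and C4-C1 drops to a single bond. New in `COC[C:1]1=[CH:5][C@H:3]([B:8](C)C)[CH:9]=[CH:4]1` is a ring with C3 as its saturated carbon, now bearing the dimethylboryl group and its hydrogen, while C5 keeps one hydrogen and C1 keeps the methoxymethyl group. On geometries from B3LYP-D3(BJ)/def2-SVP throughout: electronic energies in the gas phase, with barriers from the reactant at its lowest located minimum. From B3LYP-D3(BJ)/def2-SVP to ωB97M-V/def2-TZVP this step's barrier goes from 6.4 kcal/mol to 5.2 kcal/mol: by -1.2 kcal/mol. In its class, 44 steps computed alike, the same change comes to -1.2 kcal/mol in the median and to between -2.3 kcal/mol and -0.5 kcal/mol in eight of ten: this step lies inside that span. A next step of this class computed alike: its barrier at B3LYP-D3(BJ)/def2-SVP plus the class's median, give or take 1.1 kcal/mol, is what to expect at ωB97M-V/def2-TZVP: it held in eight of ten or more of these steps. On this step itself 6.4 kcal/mol with the median added gives 5.2 kcal/mol, 0.0 kcal/mol from the 5.2 kcal/mol at ωB97M-V/def2-TZVP: within that allowance; with nothing added the two barriers lie 1.2 kcal/mol apart; this step is itself among the 44 steps counted.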